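`CO[C@:2]1(C2OCCO2)[CH:7]=[CH:3][C:9]1=O`

All right, let us start from the drawing. The ketone sits in a four-membered ring. C2 is the quaternary ring carbon: it carries a methoxy group and a dioxolane ring, joined through the carbon between that ring's two oxygens. C2 is also bonded to C9, the carbonyl carbon, and to C7. C7 and C3 are the two alkene carbons, each with one hydrogen, and C3 closes the ring back onto C9. So the carbon bearing both substituents stands right next to the carbonyl. Here is the step as drawn: `CO[C@:2]1(C2OCCO2)[CH:7]=[CH:3][C:9]1=O>>CO/[C:2](C1OCCO1)=[CH:7]/[CH:3]=[C:9]=O`. As drawn, from left to right, this step is an electrocyclic ring opening of a cyclobutenone to a vinylketene.

Let us compare the two sides. C9-C2 breaks, and it is the one bond that does. C7-C2 rises to a double bond, C9-C3 rises to a double bond, and C3-C7 drops to a single bond. On the right the ring is gone, and C9 stands between C3 and the oxygen as the centre of a ketene. The methoxy group and the dioxolane ring both stay on C2.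

Before we open the calculation, let us set out what one would expect from the structures alone. The forecaster reasoned that the methoxy group would turn outward as a pi donor and ease the opening. The dioxolane group should be content to turn inward. Opening the four-membered ring and gaining conjugation in the vinylketene should help further. The carbonyl at C9 should also weaken the bond that breaks. The forecaster judged the height of the barrier from these effects. The forecaster reasoned that the gain from opening the ring would be balanced against the loss of a full carbonyl (a mistaken premise, as C9 keeps its double bond to oxygen in the ketene), so the transition state should be central. The breaking of the bond and the reorganisation of the pi system should run as a single concerted motion, so the path would have one stage.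

Now we can walk along the path. What follows is electronic energy at B3LYP-D3(BJ)/def2-SVP in the gas phase wherever nothing else is named, with each barrier counted from the minimum at the reactant end of the path. For the bonds, bond orders are Wiberg bond orders in the IAO basis and charges are IAO charges. The bond to keep our eye on is C9-C2. We read its length and its bond order at each stop, along with the energy. At 4% of the stretch of the path in which the bonds change the electronic energy at B3LYP-D3(BJ)/def2-SVP in the gas phase is 4.7 kcal/mol above the minimum at the reactant end of the path, with C9-C2 at 1.67 Å (bond order 0.81).

Where does the transition state lie? The transition state lies at 67% of the stretch of the path in which the bonds change. That saddle point gives a 22.3 kcal/mol barrier in electronic energy above the minimum at the reactant end of the path at B3LYP-D3(BJ)/def2-SVP in the gas phase. Beside it we set a 26.7 kcal/mol barrier in electronic energy above the minimum at the reactant end of the path at ωB97M-V/def2-TZVP//B3LYP-D3(BJ)/def2-SVP in the gas phase. On the height itself, the blind forecast of 27.0 kcal/mol for the barrier in electronic energy above the minimum at the reactant end of the path at B3LYP-D3(BJ)/def2-SVP in the gas phase lies 4.7 kcal/mol over the calculated value.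

And at what stage of the path does C9-C2 stand midway through its change? C9-C2 is half changed at 60% of the stretch of the path in which the bonds change. The blind forecast that the transition state would be central does not hold: judged by how far the bond changes have come, the transition state is late.

Now the shape of the path as a whole. The forecast that the path would run in one stage holds: along the path the bonds change in one stage.

Let us cross to the other side of the saddle point and look once more at the breaking bond, at the last stop on our walk. At 97% of the stretch of the path in which the bonds change the electronic energy at B3LYP-D3(BJ)/def2-SVP in the gas phase is 14.3 kcal/mol above the minimum at the reactant end of the path, with C9-C2 at 2.45 Å (bond order 0.11). The point at 97% of that stretch is not the path's end: its energy stands 24.5 kcal/mol above the minimum at the product end of the path. The step has a reaction energy of -10.2 kcal/mol in electronic energy between the minima at the two ends of the path at B3LYP-D3(BJ)/def2-SVP in the gas phase.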